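The change to follow is this one: `[Au+:2]<-1(<-[P:3](C(C)(C)C)(C(C)(C)C)C)<-[C:4](c2cc(C(=O)C[C@@]3(O)C(=O)Nc4c(ccc(c34)Cl)Cl)ccc2[NH2:5])#[C:1]1C>>[Au:2]([C:4]1=[C:1]([NH2+:5]c2ccc(cc21)C(C[C@]1(O)c2c(Cl)ccc(c2NC1=O)Cl)=O)C)<-[P:3](C)(C(C)(C)C)C(C)(C)C`. As drawn, C1-N5 forms, and Au2-C1 breaks. What happens here is the attack of an ortho heteroatom on an aryl alkyne bound to gold. The ligands on Au2 at the start include di-tert-butylmethylphosphine. The other partner on Au2 is the alkyne C4-C1, held side-on, with a methyl group on C1 and the aryl ring on C4. That ring bears the amino nitrogen N5 on the carbon next to the one carrying C4, and para to N5 it bears a ketone whose methylene group leads to an oxindole with a tertiary alcohol and two chlorine atoms. The oxindole, its chlorine atoms and its alcohol appear unchanged at the finish. The whole carries a single positive charge overall, and no counterion was included. The source of both energies and geometries is the neural network potential OrbMol v2. In the end structure N5, C1, C4 and the two aryl carbons that join them form a five-membered ring, an indole frame with a methyl group on C1, gold on C4 and two hydrogens on N5. How near does N5 come to C1 at the top, and how far has gold left C1 by then? At the top C1-N5 is 2.31 Å, at the finish 1.53 Å. Au2-C1 moves from 2.31 Å through 2.86 Å at the top to 3.15 Å. Does gold settle on C4 in the same passage? Au2-C4 is 2.30 Å at the outset, 2.11 Å at the top and 2.07 Å at the finish. What becomes of the alkyne? At the outset C4-C1 is 1.22 Å, at the top 1.26 Å, at the finish 1.33 Å, and the angle Au2-C4-C1 runs from 75° at the outset to 113° at the top and to 135° at the finish. Does the phosphine stay in line with C4 across gold? At the top the angle P3-Au2-C4 is 169°, at the finish 170°. Au2-P3 reads 2.31 Å at the top, against 2.30 Å at the outset and 2.33 Å at the finish. OrbMol v2 imitates ωB97M-V/def2-TZVPD, and a small network trained at that level on like steps corrected the electronic energies. What does the passage from outset to finish cost? Counting starts at the starting minimum, with gas-phase electronic energy. The ring formation faces an 18.7 kcal/mol barrier. The barrier belongs to one initial conformer. End minus start is 0.0 kcal/mol, too little to call one the lower. Zero-point energy is left out of the electronic energies.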